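The bonds to be made and broken are read off the labelled drawing: `[CH:5]#[N+:4][S-:6].N#CC[N:7]=[CH2:2]>>N#CC[N:7]1[S:6][N:4]=[CH:5][CH2:2]1`. As drawn, from left to right, this step is a 1,3-dipolar cycloaddition of a nitrile sulfide to an imine. This way round is one of two ways in which these two partners could add; calculation alone does not settle which way such partners take in an experiment. Two bonds are new on the product side, C5-C2 and S6-N7, and no link between two atoms is gone. On the left stands the nitrile sulfide, a chain of three atoms: C5 bears one hydrogen and a triple bond to N4, N4 carries the formal positive charge, and S6, at the other end, carries the formal negative charge. The imine has a methylene end, C2, double-bonded to N7, and N7 bears a cyanomethyl group. The product is a five-membered ring of one sulfur, two nitrogens and two carbons, and it carries no formal charges. In this ring, C5-N4 is drawn as a double bond, and C2-N7 drops to a single bond. The new C5-C2 bond joins a carbon bearing one hydrogen to a carbon bearing two. The two levels differ in how the energy is computed, not in the structures: the geometries are those of B3LYP-D3(BJ)/def2-SVP; the energies are electronic, in the gas phase; by reaction energy is meant the difference between the separate, relaxed molecules of the two sides. For this step the calculation gives a reaction energy of -31.9 kcal/mol at B3LYP-D3(BJ)/def2-SVP and of -39.7 kcal/mol at ωB97M-V/def2-TZVP, a shift of -7.8 kcal/mol. Among the 69 steps counted for this class, the median shift is -5.4 kcal/mol, with eight of ten between -6.8 kcal/mol and -4.4 kcal/mol; this step is not among those counted; it lies under that span. On a further step of the class, take 5.4 kcal/mol off the value at B3LYP-D3(BJ)/def2-SVP, and the result estimates that step's reaction energy at ωB97M-V/def2-TZVP, give or take 1.4 kcal/mol (how far that span reaches from its median); what the margin covers is the shift's spread among the counted steps, not the error of either level. On this step: -31.9 kcal/mol less 5.4 kcal/mol gives -37.3 kcal/mol; the calculation at ωB97M-V/def2-TZVP has -39.7 kcal/mol; the two values lie 2.4 kcal/mol apart, outside the margin.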